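What could anyone know about this step before a single calculation? The forecaster could see the structures, the bonds that change and the question put to it, and it could see no number at all. The step as drawn is `F[C:8]F.CC(=O)c1ccc([C:9]#[C:2]C(F)(F)F)cc1>>CC(=O)c1ccc([C:9]2=[C:2](C(F)(F)F)[C:8]2(F)F)cc1`. As drawn, from left to right, this step is an addition of a singlet carbene to an alkyne (a cyclopropene forms). Partner A is `F[C:8]F`, which bears C8, and partner B is `CC(=O)c1ccc([C:9]#[C:2]C(F)(F)F)cc1`, which bears C2 and C9.

Read off the drawing, C8 carries two fluorine atoms. C9 bears the aryl ring with its acetyl group, and C2 bears the trifluoromethyl group. C9 and C2 share a triple bond on the left of the arrow and a double bond on the right. The new bonds are C8-C9 and C8-C2. The product holds a three-membered ring.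

What can be argued from that drawing alone? Start with the height of the climb. The forecaster judged that two things would decide the barrier: how tame the carbene should be and how willing the triple bond would be. It reasoned that the fluorine lone pairs would donate into the empty orbital of the carbene and make it a tamer electrophile. It expected the trifluoromethyl group and the acetyl-bearing ring to withdraw density from the triple bond, and that would make the pi system a reluctant nucleophile. The forecaster also thought that a triple bond would be a less willing partner for a carbene than a double bond. It concluded that these points would push the barrier above that of a simple carbene and alkene, and that the very exothermic ring closure would hold it in check.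

Which new bond should be the shorter at the saddle point? The forecaster argued that the trifluoromethyl group would polarize the triple bond and leave C2 the poorer center and C9 the richer one (probably a mistake, since that group usually leaves the far carbon, here C9, the poorer one). It therefore expected C8 to sit closer to C9 than to C2. And how far along should the saddle point lie? The forecaster reasoned that so exothermic a step would have an early transition state, with both new bonds still long compared with their final lengths.

One barrier, two lengths and the look of the transition state now wait for numbers. Before any of this can be tested, the terms of the test have to be fixed. Unless something else is named, an energy here is an electronic energy at ωB97M-V/def2-TZVP on geometries from B3LYP-D3(BJ)/def2-SVP in the gas phase, and a barrier is counted from the complex of the two partners.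

How much energy separates the two ends of the path? The calculation finds a reaction energy of -49.5 kcal/mol in electronic energy between the minima at the two ends of the path at ωB97M-V/def2-TZVP//B3LYP-D3(BJ)/def2-SVP in the gas phase. How high is the climb on the way? It comes out as a 7.8 kcal/mol barrier in electronic energy above the complex of the two partners at ωB97M-V/def2-TZVP//B3LYP-D3(BJ)/def2-SVP in the gas phase. The blind forecast of 14.0 kcal/mol for the barrier in electronic energy above the complex of the two partners at ωB97M-V/def2-TZVP//B3LYP-D3(BJ)/def2-SVP in the gas phase was 6.2 kcal/mol too high.

Where does C8 stand at the top of that climb? The optimised structure has C8-C9 at 2.69 Å at the transition state. The forecast of 2.15 Å for C8-C9 was 0.54 Å too short. And the other new bond? Here the geometry shows C8-C2 at 2.15 Å. The forecast of 2.55 Å for C8-C2 was 0.40 Å too long. C8-C2 at the transition state, 2.15 Å, is shorter than C8-C9, 2.69 Å. How much distance is still to be covered? The closed ring has C8-C9 at 1.46 Å at the product end of the path and C8-C2 at 1.45 Å.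

Is there a resting point along the way? The path runs in two stages through a single transition state, with no minimum between them.

What does the climb pay for? The electronic distortion energy of partner B at B3LYP-D3(BJ)/def2-SVP in the gas phase, 4.1 kcal/mol, is larger than that of partner A, 0.2 kcal/mol. Set against those costs stands an electronic interaction energy of -4.6 kcal/mol between the two distorted partners at the transition state at B3LYP-D3(BJ)/def2-SVP in the gas phase.

Which pairing of frontier orbitals lies closer? The gap from the HOMO of partner A to the LUMO of partner B at B3LYP-D3(BJ)/def2-SVP, 5.7 eV, is larger than the gap from the HOMO of partner B to the LUMO of partner A at B3LYP-D3(BJ)/def2-SVP, 4.9 eV. Does charge cross between the partners? Bond orders are Wiberg bond orders in the IAO basis and charges are IAO charges, at B3LYP-D3(BJ)/def2-SVP. On that count, partner B has given up 0.06 e of charge at the transition state, and partner A has taken up 0.06 e of charge at the transition state.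

Last comes the question of where the saddle point lies along the path. The computed structure carries C8-C9 with a bond order of 0.18 at the transition state, C8-C2 with a bond order of 0.27 and C9-C2 with a bond order of 2.47. C8-C9 has covered 18% of the way to its product bond order, and C8-C2 has covered 26% of the way to its product bond order. The two forming bonds have made 22% of their change in bond order on average. The blind forecast that the transition state would be early holds: the saddle point is early.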